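Start with what is drawn around the reacting atoms in `C[C@@H](C1CCC1)[CH:2]=[O+:3][BH-:4](C)C>>C[C@@H](C1CCC1)[CH2:2][O:3][B:4](C)C`. On the left, C2 is a carbonyl carbon with one hydrogen of its own. Its other carbon neighbour is a branched carbon, a stereocentre, which carries a methyl group, a cyclobutyl ring and a hydrogen. O3 is double-bonded to C2 and also joined to B4, and it bears a formal plus charge. B4 bears the formal minus charge and has four neighbours: O3, two methyl groups and H4. As drawn, from left to right, this step is a hydride shift from boron to carbon in the Lewis adduct of a borane and a carbonyl compound.

The carbonyl partner in this adduct is an aldehyde. The borane partner is dimethylborane, and its hydrogen is H4. Both halves are already joined through O3 on the left, and the whole adduct carries no net charge.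

Now the bonds. H4 leaves B4 and lands on C2: H4-C2 forms and B4-H4 breaks. One bond forms and one breaks. C2 and B4 are both bonded to O3, so the hydrogen travels between two neighbours of the same oxygen. Everything happens inside one molecule, with a single species drawn on each side of the arrow. C2-O3 drops to a single bond. The link between O3 and B4 is drawn as a single bond on both sides.

On the right, C2 is a methylene carbon. It holds H4, its own hydrogen, O3 and the branched carbon. O3 sits between C2 and B4 as a neutral oxygen with two neighbours. B4 has three neighbours: O3 and the two methyl groups. Both formal charges are gone. The carbon skeleton stays whole: the bond from C2 to the branched carbon remains in place, and the methyl group, the cyclobutyl ring and the stereocentre are drawn alike on both sides. The two methyl groups on boron are also drawn alike on both sides.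

The question for a chemist reading this path is plain: how far have H4-C2 and B4-H4 come at its saddle point, and where does that place this step among others of its class?

A bond's progress is the share made of its change in Wiberg bond order from end to end of the path; the energies, electronic, in the gas phase, at B3LYP-D3(BJ)/def2-SVP, count from the minimum at the reactant end of the path. 10.6 kcal/mol up to the saddle point, -45.7 kcal/mol from end to end of the path. The saddle point has H4-C2 at 1.94 Å (bond order 0.10) and B4-H4 at 1.26 Å (bond order 0.80). 13%: so far, on the mean, the two forming and breaking bonds have come at the saddle point; over 238 steps of the class, computed alike, the median is 9%, and the middle eight tenths run from 5% to 13%: this step lies at the upper edge of that span, within a point of its end. Halved at the median of their reaction energies, -37.7 kcal/mol, these steps show a median of 11% at the saddle points of the more downhill half and of 8% in the other half: 3 points apart, the more downhill half the further along, but step by step the tie is weak (a correlation of -0.25 between reaction energy and progress; short of -0.50): in this class the two halves do not part clearly; this step is of the more downhill half. Its class beside two others computed alike, in the order of their median reaction energies; each gives that median and the median of how far the bonds have come at the saddle points: this step's class, 238 steps: -37.7 kcal/mol, 9%; an electrocyclic ring opening of a cyclobutene, 210 steps: -9.5 kcal/mol, 45%; a loss of carbon monoxide from a furan-2,3-dione to an alpha-oxoketene, 328 steps: +19.0 kcal/mol, 68%. In this step's class the bonds have come within 4 points of the class's median in eight of ten or more of the steps: so much to allow for on a next step of the class.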